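How far along its path does the saddle point of this step lie, and where does that stand among the steps of its class?

At the reactant end of the path, before any bond has started to change, stands the left side of `C[C:9]1=[C:2](CC#N)[CH2:3][S:8](=O)(=O)[CH2:1]1>>C[C:9]([C:2](CC#N)=[CH2:3])=[CH2:1].O=[S:8]=O`. As drawn, from left to right, this step is a cheletropic loss of sulfur dioxide from a 3-sulfolene to a diene.

The reactant is a single five-membered ring of four carbons and one sulfur. Going round it from the sulfur, the atoms are S8, C3, C2, C9 and C1, and C1 closes back onto S8. S8 carries two oxygens, each joined to it by a double bond, and its neighbours in the ring are the two methylene carbons C1 and C3. The one carbon-carbon double bond of the ring joins C2 and C9, the two ring carbons that have no bond to sulfur.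

Now the groups at the reacting atoms. C9 bears a methyl group. C2 bears a cyanomethyl group, a methylene carbon that carries the cyano group. C1 and C3 bear two hydrogens each and no other substituent. The ring is therefore substituted on both of its alkene carbons and at neither methylene end. The two substituents differ, so the two carbon-sulfur bonds are different as drawn: C1 is joined to the carbon with the methyl group, and C3 to the carbon with the cyanomethyl group.

What has to change can be read off the two ends of the reaction. C3-S8 breaks and C1-S8 breaks, and the sulfur leaves with its two oxygens as sulfur dioxide, `O=S=O`. Two bonds break, and no bond forms between atoms that were unbonded. The three carbon-carbon bonds of the ring stay in place and change their order: C3-C2 rises to a double bond, C9-C1 rises to a double bond, and C2-C9 drops to a single bond. What remains is the open chain C3, C2, C9, C1, the diene `[CH2:1]=[C:9](C)[C:2](=[CH2:3])CC#N`, with C1 and C3 as its two methylene ends. The methyl group stays on C9 and the cyanomethyl group on C2, now the two inner carbons of the diene, and the cyano group takes no part in the bond changes as drawn.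

Counted from the minimum at the reactant end of the path, the energies are electronic, at B3LYP-D3(BJ)/def2-SVP in the gas phase; how far a bond has come is measured by the share made of its change in Wiberg bond order from end to end of the path. 21.0 kcal/mol up to the saddle point, +0.7 kcal/mol from end to end of the path. At the saddle point C3-S8 measures 2.38 Å (bond order 0.31) and C1-S8 measures 2.19 Å (bond order 0.42). At the saddle point the two breaking bonds have come 53% of their way on the mean; its class, 408 steps computed alike, has a median of 54%, with eight of ten from 50% to 58%: this step lies inside that span. Halved at the median of their reaction energies, +1.1 kcal/mol, these steps show a median of 54% at the saddle points of the half with the lower reaction energies and of 55% in the other half: within a point of each other: in this class the two halves do not part; this step is of the half with the lower reaction energies. Its class beside two others computed alike, in the order of their median reaction energies; each gives that median and the median of how far the bonds have come at the saddle points: 233 steps of the kind a 1,3-dipolar cycloaddition of a diazo compound to an alkyne: -44.0 kcal/mol, 27%; 120 steps of the kind a propargyl Claisen-type [3,3]-sigmatropic rearrangement to an allene: -24.9 kcal/mol, 38%; this step's own class, 408 steps: +1.1 kcal/mol, 54%. On a next step of this step's class allow for 4 points to either side of the class's median: eight of ten or more of its steps lie within that. A basis as small as def2-SVP describes oxidised sulfur poorly. On the same geometries the more reliable ωB97M-V/def2-TZVP gives this step a barrier of 34.7 kcal/mol and a reaction energy of +14.6 kcal/mol. At ωB97M-V/def2-TZVP the median reaction energy for this step's class would be about +14 kcal/mol in place of +1.1 kcal/mol.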